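On the left of `COC(=O)[N-:5][N+:7](C)=[CH2:1].N#CC[CH:4]=[CH2:6]>>COC(=O)[N:5]1[N:7](C)[CH2:1][C@@H:4](CC#N)[CH2:6]1`, a methoxycarbonyl group sits on N5 and a methyl group on N7, and C1 is a methylene end doubly bonded to N7. The alkene partner carries a cyanomethyl group on C4, and C6 is its methylene end. As drawn, from left to right, this step is a 1,3-dipolar cycloaddition of an azomethine imine to an alkene. The azomethine imine is a three-atom chain of C1, N7 and N5, with a positive formal charge on N7 and a negative formal charge on N5. In the alkene, one methylene group separates the cyano group from C4. Two bonds form: C1-C4 joins the methylene end of the chain to the substituted alkene carbon, and N5-C6 joins the negatively charged nitrogen to the methylene end of the alkene. C1-N7 drops to a single bond, and C4-C6 drops to a single bond. The product is an uncharged five-membered ring in which N5 and N7 are neighbours and C4 is a drawn stereocentre. The transition state has the endo shape, its reference group being the cyanomethyl group. Every barrier here is an electronic energy at B3LYP-D3(BJ)/def2-SVP; every barrier is taken from the separated molecules; every structure stays as optimised in the gas phase; a solvent model changes the energy alone. For this step the calculation gives a barrier of 4.8 kcal/mol in a conductor-like polarizable continuum model of acetonitrile and of 3.7 kcal/mol in the SMD (solvation model based on density) continuum model of acetonitrile, and the shift is -1.1 kcal/mol. Among the steps counted for the class, 247 in all, the median shift of the barrier is -0.7 kcal/mol; eight of ten lie between -1.2 kcal/mol and -0.4 kcal/mol; this step, itself counted, lies within that span. For a further step that belongs to this class, take 0.7 kcal/mol off the value in the conductor-like model of acetonitrile, and the result estimates that step's barrier in the SMD model of acetonitrile, the margin being 0.5 kcal/mol (so far does the span reach from its median); the margin is on the shift alone, not on how true either model is; with 0.5 kcal/mol of margin on 0.7 kcal/mol, eight cases of ten share the sign of the shift, while its size runs from -1.2 kcal/mol to -0.4 kcal/mol. For the step at hand, 4.8 kcal/mol less 0.7 kcal/mol gives 4.1 kcal/mol, beside 3.7 kcal/mol computed in the SMD model of acetonitrile; the two lie 0.4 kcal/mol apart, inside the margin; with nothing taken off the gap would be 1.1 kcal/mol.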